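I start from the drawing: `F[C:3]([CH:8]=[CH2:7])=[CH2:2].c1cncc(C[CH:4]=[O:9])c1>>F[C:3]1=[CH:8][CH2:7][C@@H:4](Cc2cccnc2)[O:9][CH2:2]1`. Fluorine sits on C3, which is joined to the methylene end C2 and to C8. C7 is the other methylene end. C4 is the aldehyde carbon, double-bonded to O9, and a methylene links C4 to the pyridine ring. I commit to the bonds now. C7-C4 forms. C2-O9 forms. C8-C3 rises to a double bond. C7-C8 drops to a single bond, C3-C2 drops to a single bond, and C4-O9 drops to a single bond. A ring of six atoms closes in the product.

The step drawn here, read from left to right, is a hetero-Diels-Alder reaction of a diene with a heterodienophile.

Next I take up the blind forecast. The forecaster reasoned that the pyridine ring would be too remote to conjugate with the carbonyl. It reasoned that the aldehyde would be a mild partner with no strong activating group. The forecaster thought a carbonyl would be more demanding than a carbon-carbon partner. The forecaster reasoned that turning two pi bonds into two sigma bonds would release energy. It expected less release than from an all-carbon partner because the carbonyl pi bond would be strong.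

Now I need an energy. Unless something else is named, barriers are counted from the separated molecules and given in electronic energy, in the gas phase, at ωB97M-V/def2-TZVP//B3LYP-D3(BJ)/def2-SVP. The calculation gives a barrier of 27.8 kcal/mol at ωB97M-V/def2-TZVP//B3LYP-D3(BJ)/def2-SVP in the gas phase, in electronic energy, above the separated molecules. The blind forecast of 26.0 kcal/mol for the barrier in electronic energy above the separated molecules at ωB97M-V/def2-TZVP//B3LYP-D3(BJ)/def2-SVP in the gas phase turned out 1.8 kcal/mol too low, which counts as a hit.

I go through the kinds of energy in turn. Zero-point energy comes next, and I write down a barrier of 30.0 kcal/mol at ωB97M-V/def2-TZVP//B3LYP-D3(BJ)/def2-SVP in the gas phase, in electronic energy with zero-point energy, above the separated molecules. The enthalpy of activation is the heat content of the saddle point minus that of the starting molecules, with zero-point and thermal motion included. For this step I note a barrier of 29.0 kcal/mol at ωB97M-V/def2-TZVP//B3LYP-D3(BJ)/def2-SVP in the gas phase, in enthalpy, above the separated molecules. Free energy is the next kind, and I get a barrier of 43.6 kcal/mol at ωB97M-V/def2-TZVP//B3LYP-D3(BJ)/def2-SVP in the gas phase, in free energy (harmonic, 1 atm), above the separated molecules. Treating the low modes after Grimme, I arrive at a barrier of 44.2 kcal/mol at ωB97M-V/def2-TZVP//B3LYP-D3(BJ)/def2-SVP in the gas phase, in free energy (low modes after Grimme, 1 atm), above the separated molecules. Now I change the standard state. The harmonic treatment gives a barrier of 41.7 kcal/mol at ωB97M-V/def2-TZVP//B3LYP-D3(BJ)/def2-SVP in the gas phase, in free energy (harmonic, 1 M), above the separated molecules. The Grimme treatment gives a barrier of 42.3 kcal/mol at ωB97M-V/def2-TZVP//B3LYP-D3(BJ)/def2-SVP in the gas phase, in free energy (low modes after Grimme, 1 M), above the separated molecules.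

Now the zero. The complex of the two partners is my other starting point. From there I get a barrier of 29.9 kcal/mol at ωB97M-V/def2-TZVP//B3LYP-D3(BJ)/def2-SVP in the gas phase, in electronic energy, above the complex of the two partners. With the low modes after Grimme, I have a barrier of 34.1 kcal/mol at ωB97M-V/def2-TZVP//B3LYP-D3(BJ)/def2-SVP in the gas phase, in free energy (low modes after Grimme, 1 atm), above the complex of the two partners. How far apart do the two zeros lie? Counted from the complex of the two partners the barrier in electronic energy at B3LYP-D3(BJ)/def2-SVP in the gas phase is 3.1 kcal/mol higher than counted from the separated molecules. The depth of the complex is no sharp number here: in a double-zeta basis close partners borrow each other's basis functions, and that lowers both the complex and the transition state by a few kcal/mol against the separated molecules.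

Where does the step lead? The path ends with a reaction energy of -25.3 kcal/mol at ωB97M-V/def2-TZVP//B3LYP-D3(BJ)/def2-SVP in the gas phase, in electronic energy, between the minima at the two ends of the path. The separate molecules show a reaction energy of -27.4 kcal/mol at ωB97M-V/def2-TZVP//B3LYP-D3(BJ)/def2-SVP in the gas phase, in electronic energy, between the separate, relaxed molecules of the two sides. As for the energy of the whole step, the blind forecast of -15.0 kcal/mol for the reaction energy in electronic energy between the separate, relaxed molecules of the two sides at ωB97M-V/def2-TZVP//B3LYP-D3(BJ)/def2-SVP in the gas phase turned out 12.4 kcal/mol too high.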